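`CC(=O)OC[C:8](=[C:5]=[O:10])[C:6](C)=[O:1].CO[C:7]#[CH:9]>>CO[c:7]1[o:1][c:6](C)[c:8](COC(C)=O)[c:5](=[O:10])[cH:9]1`

`CC(=O)OC[C:8](=[C:5]=[O:10])[C:6](C)=[O:1].C[C:7]#[CH:9]>>CC(=O)OC[c:8]1[c:5](=[O:10])[cH:9][c:7](C)[o:1][c:6]1C`

The pair shown is made of two reactions of a single class: from left to right as drawn, a [4+2] cycloaddition of an alpha-oxoketene with an alkyne to a 4H-pyran-4-one each time.

Both reactions start from the same alpha-oxoketene, `CC(=O)OC[C:8](=[C:5]=[O:10])[C:6](C)=[O:1]`. Its C8 carries an acetoxymethyl group, the acetyl carbon C6 with its oxygen O1, and the ketene carbon C5 with its oxygen O10. On the left-hand side of the methoxy member, this molecule stands beside the alkyne `CO[C:7]#[CH:9]`. On the left-hand side of the methyl member, it stands beside the alkyne `C[C:7]#[CH:9]`. The right-hand side is a single molecule each time: `CO[c:7]1[o:1][c:6](C)[c:8](COC(C)=O)[c:5](=[O:10])[cH:9]1` for the methoxy member and `CC(=O)OC[c:8]1[c:5](=[O:10])[cH:9][c:7](C)[o:1][c:6]1C` for the methyl member. This molecule has a six-membered ring. The two new bonds that close it are absent from the left-hand side: O1-C7 forms, and C5-C9 forms. No pair of atoms bonded on the left-hand side is parted on the right-hand side, but some bonds change in kind. O1-C6 drops to a single bond, C8-C5 drops to a single bond, and C6-C8 rises to a double bond. C7-C9, a triple bond on the left-hand side, is a double bond on the right-hand side. The one group changed from member to member is the group on C7: methoxy, attached through its oxygen, in the methoxy member, and methyl in the methyl member. On the left-hand side it sits on the alkyne carbon C7, and on the right-hand side on the ring carbon C7, between O1 and C9. On each side it stands directly on an atom whose bonds change.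

The same structures, optimised at B3LYP-D3(BJ)/def2-SVP, are used for both kinds of energy, and the harmonic frequencies come from that level; neither the level nor the medium changes: each number is a reaction energy at B3LYP-D3(BJ)/def2-SVP in the gas phase; both reaction energies are defined alike: the difference between the separate, relaxed molecules of the two sides, with the left-hand side subtracted; lower means more negative or less positive, and a lower member is named only where the two differ by more than 1.0 kcal/mol; free energy is meant at 298.15 K, with each molecule as an ideal gas at 1 atm; two molecules end as one in both reactions: translation and rotation are given up for vibration, a loss of entropy that the free energy counts and the electronic energy does not. Taken in electronic energy, the reaction energy is -74.7 kcal/mol in the methoxy member's case and -63.8 kcal/mol in the methyl member's; the two differ by 10.9 kcal/mol, with the methoxy member the lower. The methoxy member's reaction energy in free energy amounts to -55.7 kcal/mol, the methyl member's to -45.2 kcal/mol, so that the methoxy member lies 10.5 kcal/mol lower. On paper, the methyl member's reaction forwards and the methoxy member's backwards add up to an exchange, whose energy is the methyl member's reaction energy less the methoxy member's. As the kind of energy changes, the methoxy member's reaction energy shifts by +19.0 kcal/mol, the methyl member's by +18.6 kcal/mol; that takes the difference from +10.9 kcal/mol to +10.5 kcal/mol: a change of 0.4 kcal/mol. For 333 pairs from 229 reactions of the class, signs aside, the median is 18.8 kcal/mol for a reaction energy's shift and 0.5 kcal/mol for a difference's change, and 1.1 kcal/mol bounds the change in eight pairs out of ten; of 217 pairs with a lower member in electronic energy, that member is still the lower in free energy in 201, the other one in none, and the call is too close in 16; this pair was itself counted. For one more pair from the class, take the difference as it stands in electronic energy and use that value in free energy: eight pairs out of ten stay within 1.1 kcal/mol; of the 217 ranked pairs the ranking survives in 201; one reaction energy alone shifts by 18.8 kcal/mol in the median, at least double the 0.5 kcal/mol of a difference; whether the harmonic treatment is right in itself, these counts do not say. Held against that rule, this pair's difference changes by 0.4 kcal/mol, within the rule's 1.1 kcal/mol; the ranking is the same both times: the methoxy member lies lower in electronic energy and in free energy.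

How often such an estimate holds was counted on some computed cases of the class; for further cases it may hold less often.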